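`C/[N:5]=[N+:7](\C)[N-:2]C(=O)CC#N.C[C:4]#[CH:3]`

N5-C4 and N2-C3 are the two bonds that have to be made in `C/[N:5]=[N+:7](\C)[N-:2]C(=O)CC#N.C[C:4]#[CH:3]>>C[N:5]1[N:7](C)[N:2](C(=O)CC#N)[CH:3]=[C:4]1C`. The drawing shows nothing breaking outright: N5-N7 drops to a single bond, and C4-C3 goes from triple to double. Read atom by atom, the methyl-bearing alkyne carbon C4 goes to N5, which carries a methyl group, and the hydrogen-bearing end C3 goes to N2, which carries the acyl chain that ends in the cyano group. N7 has its own methyl group and stands between N5 and N2. In the reactant N7 has a formal positive charge and N2 a formal negative charge. The product has no formal charges, and its new ring holds five atoms: N5, N7, N2, C3 and C4.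

The step drawn here, read from left to right, is a 1,3-dipolar cycloaddition of an azimine to an alkyne.

How high is the pass on the way to this ring? Which of the numbers one can quote for that pass is meant by "the barrier", and how far apart do they lie? Does the figure move when the same geometries are scored by another method?

Energies are given in electronic energy at ωB97M-V/def2-TZVP//B3LYP-D3(BJ)/def2-SVP in the gas phase, unless something else is named, and a barrier is counted from the separated molecules. The calculation puts the saddle point at a barrier of 13.5 kcal/mol in electronic energy above the separated molecules at ωB97M-V/def2-TZVP//B3LYP-D3(BJ)/def2-SVP in the gas phase. Bring in zero-point energy and the figure is a barrier of 14.7 kcal/mol in electronic energy with zero-point energy above the separated molecules at ωB97M-V/def2-TZVP//B3LYP-D3(BJ)/def2-SVP in the gas phase. Enthalpy comes next, with a barrier of 14.1 kcal/mol in enthalpy above the separated molecules at ωB97M-V/def2-TZVP//B3LYP-D3(BJ)/def2-SVP in the gas phase. For the free energy, the plain harmonic treatment gives a barrier of 26.2 kcal/mol in free energy (harmonic, 1 atm) above the separated molecules at ωB97M-V/def2-TZVP//B3LYP-D3(BJ)/def2-SVP in the gas phase.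

The treatment of low modes after Grimme places each vibration's entropy between that of a harmonic oscillator and that of a free rotor, closer to the rotor the softer the vibration, while zero-point energy and enthalpy stay harmonic. With that treatment the calculation arrives at a barrier of 26.7 kcal/mol in free energy (low modes after Grimme, 1 atm) above the separated molecules at ωB97M-V/def2-TZVP//B3LYP-D3(BJ)/def2-SVP in the gas phase.

The last switch is the standard state. In harmonic form, the free-energy figure stands at a barrier of 24.4 kcal/mol in free energy (harmonic, 1 M) above the separated molecules at ωB97M-V/def2-TZVP//B3LYP-D3(BJ)/def2-SVP in the gas phase. Low modes after Grimme at that standard state leave a barrier of 24.8 kcal/mol in free energy (low modes after Grimme, 1 M) above the separated molecules at ωB97M-V/def2-TZVP//B3LYP-D3(BJ)/def2-SVP in the gas phase. The same ladder can also be read at the level of the geometry. Going from electronic energy to free energy (harmonic, 1 M) at B3LYP-D3(BJ)/def2-SVP in the gas phase raises the barrier, counted from the separated molecules, by 10.9 kcal/mol.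

Now keep the geometries and change the method that scores them. The barrier in electronic energy above the separated molecules in the gas phase, always with the saddle point and the minima on both sides as optimised at B3LYP-D3(BJ)/def2-SVP, comes to 7.9 kcal/mol at B3LYP-D3(BJ)/def2-SVP, 10.0 kcal/mol at M06-2X/6-31G(d), 13.6 kcal/mol at ωB97X-D/6-311+G(d,p) and 13.5 kcal/mol at ωB97M-V/def2-TZVP. Each method can be set against the one that made the geometry. In electronic energy in the gas phase, the change from B3LYP-D3(BJ)/def2-SVP to M06-2X/6-31G(d)//B3LYP-D3(BJ)/def2-SVP raises the barrier, counted from the separated molecules, by 2.1 kcal/mol. In electronic energy in the gas phase, the change from B3LYP-D3(BJ)/def2-SVP to ωB97X-D/6-311+G(d,p)//B3LYP-D3(BJ)/def2-SVP raises the barrier, counted from the separated molecules, by 5.7 kcal/mol.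

Where does the step lead? The step shows a reaction energy in electronic energy between the minima at the two ends of the path at B3LYP-D3(BJ)/def2-SVP in the gas phase that comes to -51.5 kcal/mol. The calculation also finds a reaction energy in electronic energy between the minima at the two ends of the path at ωB97M-V/def2-TZVP//B3LYP-D3(BJ)/def2-SVP in the gas phase that comes to -51.9 kcal/mol.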